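`C=C/[CH:1]=[N+:2](\C)[CH2-:3].N#CC[CH:5]=[CH2:4]`

Student: Which atoms and bonds should I watch in this reaction, from the two partners to the ring?

Tutor: Watch the ring of five atoms in which the bonds change: C1, N2 and C3 come from one partner, C4 and C5 from the other. Here is the reaction as drawn, with those labels on the atoms: `C=C/[CH:1]=[N+:2](\C)[CH2-:3].N#CC[CH:5]=[CH2:4]>>C=C[C@@H:1]1[N:2](C)[CH2:3][C@@H:5](CC#N)[CH2:4]1`.

Take the two partners one at a time. In `C=C/[CH:1]=[N+:2](/[CH2-:3])C` the three reacting atoms run C1, N2, C3. C1 and N2 are joined by a double bond, N2 carries the positive formal charge and a methyl group, and C3 is a methylene end with the negative formal charge. C1 also carries a vinyl group. In `[CH2:4]=[CH:5]CC#N` the reacting atoms are C5 and C4, joined by a double bond: C4 is the methylene end, and C5 bears the cyanomethyl group.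

The step drawn here, read from left to right, is a 1,3-dipolar cycloaddition of an azomethine ylide to an alkene.

Now read the right side, `C=C[C@H:1]1[CH2:4][C@H:5](CC#N)[CH2:3][N:2]1C`. C1 is joined to C4, and C3 to C5, so a ring closes that holds C1, N2, C3, C5 and C4. Two bonds form, C1-C4 and C3-C5. C1-N2 drops to a single bond, and C4-C5 drops to a single bond. N2 keeps its methyl group, C1 its vinyl group and C5 its cyanomethyl group, and the formal charges are gone. The shape of the transition state is exo, with cyanomethyl as the reference group.

Two conventions come next, so that each number means one thing. What follows is electronic energy at B3LYP-D3(BJ)/def2-SVP in the gas phase, with each barrier counted from the complex of the two partners, wherever nothing else is named, and by bond order is meant the Wiberg bond order in the IAO basis.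

Where does the transition state lie? The transition state comes at 35% of the stretch of the path in which the bonds change. How high does it stand? The climb comes out as a 2.5 kcal/mol barrier in electronic energy above the complex of the two partners at B3LYP-D3(BJ)/def2-SVP in the gas phase. Next to it stands a 3.3 kcal/mol barrier in electronic energy above the complex of the two partners at ωB97M-V/def2-TZVP//B3LYP-D3(BJ)/def2-SVP in the gas phase. How far have the two new bonds come at that point? Early or late is judged here by the bond orders: on average the two forming bonds have come 24% of their way at the transition state (early under 40%, late over 60%), which makes it early; the place on the way, in per cent of the stretch, is a second measure. The path has a single stage.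

Now follow the carbon pairs toward the ring. Look at C1 and C4, and at C3 and C5, as the path goes on: once 49% of the stretch of the path in which the bonds change lies behind, the electronic energy at B3LYP-D3(BJ)/def2-SVP in the gas phase has come to 0.6 kcal/mol above the complex of the two partners; C1-C4 measures 2.29 Å (bond order 0.40), C3-C5 measures 2.23 Å (0.46). Stay with the same atoms: once 97% of that stretch lies behind, the energy has come to -39.7 kcal/mol; C1-C4 measures 1.75 Å (bond order 0.89), C3-C5 measures 1.66 Å (0.93).

The path goes on beyond the point at 97% of that stretch: the energy there is still 10.0 kcal/mol above the minimum at the product end of the path. The calculation finds a -49.7 kcal/mol reaction energy in electronic energy between the minima at the two ends of the path at B3LYP-D3(BJ)/def2-SVP in the gas phase. B3LYP-D3(BJ)/def2-SVP puts this step's reaction energy too high: on the same geometries ωB97M-V/def2-TZVP gives -60.1 kcal/mol.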